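Bonds to track in `O=[C:7]1[CH:8]=[C:1](c2ccccc2Cl)[CH2:6]1>>O=[C:7]=[CH:8][C:1](c1ccccc1Cl)=[CH2:6]`: C7-C6 breaks, and no bond forms between atoms that were apart. C7-C8 rises to a double bond. C1-C6 rises to a double bond. C8-C1 drops to a single bond.

Reading the left side: the reactant has a four-membered ring with a ketone carbonyl and one double bond inside the ring. The chlorophenyl group is attached to C1. On the right the ring is gone. C7 now has double bonds to the oxygen and to C8, and C6 has become a methylene end on C1, which still carries the chlorophenyl group.

The step drawn here, read from left to right, is an electrocyclic ring opening of a cyclobutenone to a vinylketene.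

What I want to pin down in these notes is what "the barrier" means for this one saddle point. How high is it? From which minimum is it counted? What becomes of the number when the energy is taken at other levels on the same geometries? And where does the step end up relative to its start?

Convention, to keep straight later: the setting, unless another is named: electronic energy, ωB97M-V/def2-TZVP//B3LYP-D3(BJ)/def2-SVP, the gas phase; a barrier is measured from the reactant at its lowest located minimum.

On that count the opening step has a 29.7 kcal/mol barrier at ωB97M-V/def2-TZVP//B3LYP-D3(BJ)/def2-SVP in the gas phase, in electronic energy, above the reactant at its lowest located minimum.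

Now the zero. The minimum where the path itself starts is a starting point of its own. The same saddle point has a 28.3 kcal/mol barrier at ωB97M-V/def2-TZVP//B3LYP-D3(BJ)/def2-SVP in the gas phase, in electronic energy, above the minimum at the reactant end of the path.

Now the level. The structures stay as they are, and only the energy evaluation changes. With the saddle point and the minima on both sides kept as optimised at B3LYP-D3(BJ)/def2-SVP, the barrier in electronic energy above the reactant at its lowest located minimum in the gas phase comes to 27.4 kcal/mol at B3LYP-D3(BJ)/def2-SVP, 30.9 kcal/mol at M06-2X/6-31G(d), 30.2 kcal/mol at PBE0-D3(BJ)/def2-SVP, 31.9 kcal/mol at ωB97X-D/def2-SVP and 29.7 kcal/mol at ωB97M-V/def2-TZVP.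

Three shifts against the level that made the geometries are worth keeping. Set against B3LYP-D3(BJ)/def2-SVP, M06-2X/6-31G(d)//B3LYP-D3(BJ)/def2-SVP raises the barrier, counted from the reactant at its lowest located minimum, by 3.5 kcal/mol, both in electronic energy in the gas phase. Next, set against B3LYP-D3(BJ)/def2-SVP, PBE0-D3(BJ)/def2-SVP//B3LYP-D3(BJ)/def2-SVP raises the barrier, counted from the reactant at its lowest located minimum, by 2.8 kcal/mol, both in electronic energy in the gas phase. And set against B3LYP-D3(BJ)/def2-SVP, ωB97X-D/def2-SVP//B3LYP-D3(BJ)/def2-SVP raises the barrier, counted from the reactant at its lowest located minimum, by 4.5 kcal/mol, both in electronic energy in the gas phase.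

Last, where the step leads: to the open-chain vinylketene on the right. The opening comes with a reaction energy of 2.0 kcal/mol at B3LYP-D3(BJ)/def2-SVP in the gas phase, in electronic energy, between the minima at the two ends of the path. It also has a reaction energy of 2.2 kcal/mol at ωB97M-V/def2-TZVP//B3LYP-D3(BJ)/def2-SVP in the gas phase, in electronic energy, between the minima at the two ends of the path.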